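The step as drawn is `C[Si](C)(C)C[C@:9]1(C)[CH:6]=[CH:5][C:2]1=O>>C[Si](C)(C)C/[C:9](C)=[CH:6]\[CH:5]=[C:2]=O`. The reactant holds a four-membered ring. C9 is a ring carbon with four carbon neighbours: a methyl group, a methylene that carries the trimethylsilyl group, C6 and C2. C2 is the carbonyl carbon, and C5 and C6 are the alkene carbons of the ring, each with one hydrogen.

As drawn, from left to right, this step is an electrocyclic ring opening of a cyclobutenone to a vinylketene.

Which bonds have to change? One bond breaks, C2-C9. C6-C9 rises to a double bond, C2-C5 rises to a double bond, and C5-C6 drops to a single bond. The methyl group and the methylene with its silyl group stay on C9 on both sides of the arrow.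

How long is the breaking bond at the saddle point? The calculation has a C2-C9 distance of 1.58 Å at the reactant end of the path and a C2-C9 distance of 2.11 Å at the transition state.

How far has each bond come at that point? The bond orders are of Wiberg's kind, in the IAO basis and the charges are IAO charges, at B3LYP-D3(BJ)/def2-SVP. The optimised saddle point has a bond order of 0.41 for C2-C9 at the transition state, and C2-C9 stands at 58% of its change in bond order. The three other bonds stand at a bond order of 1.35 for C2-C5, a bond order of 1.31 for C6-C9 and a bond order of 1.42 for C5-C6.

Where on the path does this structure lie? The saddle point is central, and along the path the bonds change in one stage.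

Does charge move on the two atoms of the breaking bond? C2 carries 0.37 e on C2 at the reactant end of the path and 0.37 e on C2 at the transition state. C9 carries 0.01 e on C9 at the reactant end of the path and -0.02 e on C9 at the transition state.

How high is the climb to the saddle point? Unless something else is named, an energy here is an electronic energy with zero-point energy at ωB97X-D/def2-SVP on geometries from B3LYP-D3(BJ)/def2-SVP in the gas phase, and a barrier is counted from the minimum at the reactant end of the path. The computed climb comes out as a barrier of 32.3 kcal/mol above the minimum at the reactant end of the path, in electronic energy with zero-point energy at ωB97X-D/def2-SVP//B3LYP-D3(BJ)/def2-SVP in the gas phase.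

Where does the step end? It ends with a reaction energy of -3.9 kcal/mol between the minima at the two ends of the path, in electronic energy with zero-point energy at ωB97X-D/def2-SVP//B3LYP-D3(BJ)/def2-SVP in the gas phase.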